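`Cl[C:4]1=[C:9](Cl)[CH2:3][C:6](=[O:7])[CH2:5]1>>[O+:7]#[C-:6].Cl[C:4](=[CH2:5])[C:9](Cl)=[CH2:3]`

`F[C:4]1=[C:9](Cl)[CH2:3][C:6](=[O:7])[CH2:5]1>>[O+:7]#[C-:6].F[C:4](=[CH2:5])[C:9](Cl)=[CH2:3]`

Taken from left to right as drawn, the one reaction is a cheletropic loss of carbon monoxide from a cyclic ketone to a diene and so is the other.

Same in both the chloro member and the fluoro member: on the left a five-membered cyclic ketone, with C6 as the carbonyl carbon bearing O7, the methylenes C5 and C3 on either side of it, a double bond between C4 and C9, and chlorine on C9. On the right, in both, stand carbon monoxide, made of C6 and O7, and an open-chain diene. Two bonds break: C5-C6 and C3-C6. C5-C4 and C9-C3 each rise to a double bond, and C4-C9 drops to a single bond. C6-O7 is drawn double on the left and triple on the right. The one changed group is the halogen on C4: chlorine in the chloro member, fluorine in the fluoro member. It sits on C4 on both sides. C4 is itself an atom whose bonds change, and it is bonded to C5, one end of the broken bond C5-C6.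

Gas phase and electronic energy are common to the four reaction energies; which member has the lower, that is the more negative, reaction energy is said only for differences above 1.0 kcal/mol; the same structures, those optimised at B3LYP-D3(BJ)/def2-SVP, are used at both levels; both reaction energies are defined alike: the difference between the separate, relaxed molecules of the two sides, with the left-hand side subtracted.

At B3LYP-D3(BJ)/def2-SVP, 29.4 kcal/mol is computed as the reaction energy of the chloro member, 26.1 kcal/mol as that of the fluoro member; the fluoro member's reaction energy is the lower of the two, by 3.3 kcal/mol.

Taken at B3LYP-D3(BJ)/def2-TZVP, the reaction energy is 24.2 kcal/mol in the chloro member's case and 20.7 kcal/mol in the fluoro member's; the difference comes to 3.5 kcal/mol, and the lower value belongs to the fluoro member.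

The fluoro member's reaction energy less the chloro member's equals the energy of an exchange on paper, in which the fluoro member's reaction runs forwards and the chloro member's backwards.

Between B3LYP-D3(BJ)/def2-SVP and B3LYP-D3(BJ)/def2-TZVP the shifts in reaction energy are -5.2 kcal/mol for the chloro member, -5.4 kcal/mol for the fluoro member; the difference was -3.3 kcal/mol and becomes -3.5 kcal/mol: a change of 0.2 kcal/mol.

Within the class (320 counted pairs from 264 reactions), a pair's difference changes by a median of 0.3 kcal/mol, against 6.2 kcal/mol for a reaction energy alone, both as sizes; in eight pairs out of ten the change is 0.7 kcal/mol or less; a lower member is named at B3LYP-D3(BJ)/def2-SVP in 192 pairs; at B3LYP-D3(BJ)/def2-TZVP that member stays lower in 162, gives way in 1, and the call is too close in 29; that count includes this pair.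

If a further pair from the class is to be judged, estimate the difference at B3LYP-D3(BJ)/def2-TZVP by the one at B3LYP-D3(BJ)/def2-SVP; eight times out of ten the two lie within 0.7 kcal/mol; of the 192 ranked pairs the ranking survives in 162; the 0.3 kcal/mol of a difference compares with 6.2 kcal/mol for a reaction energy on its own: at least double; the accuracy of either level is not what these counts test.

This pair's own difference changes by 0.2 kcal/mol between the two settings, within the rule's 0.7 kcal/mol; and the fluoro member keeps the lower reaction energy from B3LYP-D3(BJ)/def2-SVP to B3LYP-D3(BJ)/def2-TZVP.

How often such an estimate holds was counted on some computed cases of the class; for further cases it may hold less often.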